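At the reactant end of the path stand `[H]/N=C(\C)N` and `CC(C)=N`, and the reaction as drawn is `[H]/[N:8]=[C:6](\C)N.C[C:7](=[NH:9])[CH3:5]>>C[C:7]#[N:9].C[C:6](N)([NH2:8])[CH3:5]`. In `[H]/[N:8]=[C:6](\C)N`, C6 bears a methyl group and an amino group and is double-bonded to N8, which holds one hydrogen. In `C[C:7](=[NH:9])[CH3:5]`, C7 is double-bonded to N9 and bears two methyl groups, one of them with the carbon C5, while N9 holds the hydrogen H9. No atom carries a formal charge in any of the four structures.

The product side shows where these atoms go. In `C[C:7]#[N:9]`, C7 keeps one methyl group and is triple-bonded to N9. In `C[C:6](N)([NH2:8])[CH3:5]`, C6 holds four single bonds, to its methyl group, to the amino group, to N8 and to C5, and N8 now holds two hydrogens. The methyl group of C5 thus moves from C7 to C6, and H9 moves from N9 to N8. C6 goes from three neighbours to four, C7 from three to two.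

Two bonds form, C6-C5 and N8-H9, and two break, C5-C7 and H9-N9. C6-N8 drops to a single bond, and C7-N9 rises to a triple bond. The amino group on C6 and the remaining methyl group on C7 appear unchanged on the product side. At the transition state the reacting atoms form a ring of six atoms: C6, C5, C7, N9, H9 and N8.

Three things are open. Where along the path does the transition state lie? How high is it? And do the four bonds change together or one after the other?

For the energies, barriers are counted from the complex of the two partners; unless something else is named they are given in electronic energy, in the gas phase, at B3LYP-D3(BJ)/def2-SVP. For the bonds, charges are IAO charges and bond orders are Wiberg bond orders in the IAO basis. H9 and C5 are the two atoms that change partners. The four bonds to look at link them to N9, N8, C7 and C6, and at 1% of the stretch of the path in which the bonds change the electronic energy at B3LYP-D3(BJ)/def2-SVP in the gas phase is 24.9 kcal/mol above the complex of the two partners, with C6-C5 at 2.76 Å (bond order 0.01), N8-H9 at 1.72 Å (0.12), C5-C7 at 1.70 Å (0.93), H9-N9 at 1.05 Å (0.79).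

Further along the path comes the saddle point. The transition state lies at 47% of the stretch of the path in which the bonds change, and judged by how far the bond changes have come, the transition state is late. In the calculation the climb comes out as a 73.4 kcal/mol barrier in electronic energy above the complex of the two partners at B3LYP-D3(BJ)/def2-SVP in the gas phase. Beside it stands a 77.1 kcal/mol barrier in electronic energy above the complex of the two partners at ωB97M-V/def2-TZVP//B3LYP-D3(BJ)/def2-SVP in the gas phase.

What do the four bonds look like at that point? At 47% of the stretch of the path in which the bonds change the electronic energy at B3LYP-D3(BJ)/def2-SVP in the gas phase is 73.4 kcal/mol above the complex of the two partners, with C6-C5 at 2.50 Å (bond order 0.27), N8-H9 at 1.06 Å (0.75), C5-C7 at 2.31 Å (0.31), H9-N9 at 1.71 Å (0.14). C6-C5 is the bond to compare with. At the transition state, N8-H9 is further along than C6-C5, and at the transition state, C5-C7 is further along than C6-C5.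

The sequence along the whole path remains. For the pair that shares H9, along the path H9-N9 and N8-H9 change together. In figures, H9-N9 reaches half of its change at 24% of the stretch of the path in which the bonds change, and N8-H9 reaches half of its change at 25% of that stretch. Set against the new carbon-carbon bond, along the path N8-H9 changes before C6-C5, and along the path C6-C5 lags behind H9-N9. The carbon-carbon bond that breaks enters the same comparison: along the path C5-C7 changes before C6-C5. For these two, C5-C7 reaches half of its change at 35% of the stretch of the path in which the bonds change, and C6-C5 reaches half of its change at 61% of that stretch.

Then attention turns to C6-C5 and N8-H9, the two bonds that form. At 99% of the stretch of the path in which the bonds change the electronic energy at B3LYP-D3(BJ)/def2-SVP in the gas phase is 36.3 kcal/mol above the complex of the two partners, with C6-C5 at 1.79 Å (bond order 0.87), N8-H9 at 1.02 Å (0.87), C5-C7 at 2.78 Å (0.01), H9-N9 at 1.93 Å (0.05). At 99% of that stretch the path is not yet at its end: the energy there lies 26.9 kcal/mol above the minimum at the product end of the path. The calculation gives a 9.4 kcal/mol reaction energy in electronic energy between the minima at the two ends of the path at B3LYP-D3(BJ)/def2-SVP in the gas phase.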